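The forecaster in this case had before it the structures of the step, `C[C:5](=[CH2:8])/[CH:2]=[C:4](/F)[CH3:3]>>C/[C:5]([CH3:8])=[CH:2]/[C:4](F)=[CH2:3]`, along with the bonds that change, the level, the medium and what was being asked. It had no number of the calculation in view: no energy, no length, no bond order. As drawn, from left to right, this step is a [1,5]-sigmatropic hydrogen shift.

The drawing itself can be read without any computation. In the reactant, C4 carries the fluorine and the methyl carbon C3, and C3 holds H3. C4 is double-bonded to C2, C2 is joined to C5, and C5 carries a second methyl group and is double-bonded to the methylene end C8. H3 passes from C3 to C8, so H3-C3 breaks and H3-C8 forms. C3-C4 and C2-C5 each rise to a double bond, whereas C4-C2 and C5-C8 each drop to a single bond.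

From these structures the forecaster reasoned that the hydrogen would pass over the diene in a concerted movement. It argued that the barrier would come from a carbon-hydrogen bond breaking while the diene twisted to bring C3 and C8 within reach. The forecaster judged the methyl group on C5 and the fluorine on C4 to be mild substituents. It concluded that the step should be close to thermoneutral. The forecaster inferred that the transition state should therefore be nearly symmetric and central on the path. It expected H3-C3 to be a little shorter than H3-C8 at that point. The forecaster guessed one value for each of these two lengths and one value for the barrier.

The calculation can now be taken item by item, beginning with the energies. For these, unless something else is named, barriers are counted from the reactant at its lowest located minimum and given in electronic energy, in the gas phase, at ωB97M-V/def2-TZVP//B3LYP-D3(BJ)/def2-SVP. For the step as a whole the calculation arrives at a reaction energy that comes to -0.5 kcal/mol between the reactant and the product, each at its lowest located minimum, in electronic energy at ωB97M-V/def2-TZVP//B3LYP-D3(BJ)/def2-SVP in the gas phase.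

The height of the saddle point comes next, and the influence of the medium is the first thing to settle. Going from the gas phase to the SMD (solvation model based on density) continuum model of acetonitrile at B3LYP-D3(BJ)/def2-SVP, in electronic energy, moves the barrier, counted from the reactant at its lowest located minimum, by 0.5 kcal/mol: the two values count as about the same. Going from the gas phase to the SMD (solvation model based on density) continuum model of toluene at B3LYP-D3(BJ)/def2-SVP, in electronic energy, moves the barrier, counted from the reactant at its lowest located minimum, by 0.1 kcal/mol: the two values count as about the same. The choice of functional and basis set is the remaining matter. One set of structures, the saddle point and the minima on both sides as optimised at B3LYP-D3(BJ)/def2-SVP, gives a barrier in electronic energy above the reactant at its lowest located minimum in the gas phase of 34.5 kcal/mol at B3LYP-D3(BJ)/def2-SVP, 36.2 kcal/mol at B3LYP-D3(BJ)/def2-TZVP, 33.8 kcal/mol at PBE0-D3(BJ)/def2-TZVP, 36.1 kcal/mol at ωB97X-D/def2-SVP and 38.0 kcal/mol at ωB97M-V/def2-TZVP. The blind forecast of 36.0 kcal/mol for the barrier in electronic energy above the reactant at its lowest located minimum at ωB97M-V/def2-TZVP//B3LYP-D3(BJ)/def2-SVP in the gas phase proved 2.0 kcal/mol too low, which counts as a hit.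

The geometry of the migrating hydrogen is the second item. This atom begins with H3-C3 measuring 1.10 Å at the reactant end of the path and ends with H3-C8 measuring 1.10 Å at the product end of the path. Between these two ends lies the saddle point, where the bond being made comes to H3-C8 measuring 1.44 Å at the transition state. The forecast of 1.44 Å for H3-C8 proved exactly right, which counts as a hit. The optimised structure has, for the bond being broken, H3-C3 measuring 1.43 Å. The forecast of 1.41 Å for H3-C3 proved 0.02 Å too short, which counts as a hit.

The remaining item is the look of the transition state, which calls for a measure of bonding as well as of distance. As to how that measure is defined, charges are IAO charges and bond orders are Wiberg bond orders in the IAO basis, at B3LYP-D3(BJ)/def2-SVP. The two partial bonds to hydrogen appear with H3-C8 with a bond order of 0.46 at the transition state and H3-C3 with a bond order of 0.46. Two bonds of the carbon chain show C3-C4 with a bond order of 1.34 and C2-C5 with a bond order of 1.42. The other two show C4-C2 with a bond order of 1.41 and C5-C8 with a bond order of 1.36.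

The atoms directly involved can be compared between the two points of the path. For the migrating atom the calculation has H3 with a charge of 0.15 e at the reactant end of the path and H3 with a charge of 0.16 e at the transition state. The carbon that receives it has C8 with a charge of -0.32 e at the reactant end of the path and C8 with a charge of -0.38 e at the transition state. The carbon that gives it up has C3 with a charge of -0.41 e at the reactant end of the path and C3 with a charge of -0.40 e at the transition state.

How far have the bonds come at the saddle point? H3-C8 has made 48% of its change in bond order, and H3-C3 has made 51% of its change in bond order. Along the path the bonds change in one stage, and along the path H3-C3 and H3-C8 change together. The two forming and breaking bonds have made 50% of their change in bond order on average at the transition state. On the position of the saddle point along the path, the blind forecast that the transition state would be central holds: the transition state is central.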